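The carbodiimide `C[N:9]=[C:7]=Nc1cccc(F)c1` carries a methyl group on N9 and, on its other nitrogen, a phenyl ring with a fluorine meta to that nitrogen. Its central carbon C7 has those two nitrogens as its neighbours, with a double bond to each. The partner is acetic acid, `C[C:4](=[O:2])[OH:5]`, which has a methyl group on the carbonyl carbon C4, the carbonyl oxygen O2, and the hydroxyl oxygen O5 holding H5. The product is `C[NH:9]/[C:7](=N/c1cccc(F)c1)[O:2][C:4](C)=[O:5]`. The step drawn here, read from left to right, is an addition of a carboxylic acid to a carbodiimide over a ring of six, giving the O-acylisourea.

H5 passes from oxygen to nitrogen: O5-H5 breaks and N9-H5 forms. The other new bond, C7-O2, joins the carbonyl oxygen of the acid to the central carbon of the carbodiimide. N9-C7 drops to a single bond, so N9 ends with three single bonds: to its methyl group, to C7 and to the former H5. At C4 the double bond changes partner: O2-C4 drops to a single bond, and C4-O5 rises to a double bond. The oxygen that held H5 in the acid is the carbonyl oxygen of the product, and O2 links C4 to C7. In the product C7 has three neighbours, N9, O2 and the nitrogen bearing the fluorinated phenyl ring, and its one remaining double bond goes to that nitrogen.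

The barriers told here are electronic energies, all at B3LYP-D3(BJ)/def2-SVP; every structure stays as optimised in the gas phase; a solvent model changes the energy alone; each barrier stands above the separated molecules. This step has a barrier of 2.0 kcal/mol in the gas phase and one of 6.4 kcal/mol in a conductor-like polarizable continuum model of acetonitrile; the shift with the change of medium is +4.4 kcal/mol. Looking at all 31 counted steps of this class, the shifts centre on a median of +4.1 kcal/mol, with eight of ten inside +2.8 kcal/mol to +4.7 kcal/mol; this step belongs to those counted and lies within that span. As for a further step of this class, the barrier in the gas phase plus 4.1 kcal/mol serves as the estimate of the one in the conductor-like model of acetonitrile, in most cases within 1.3 kcal/mol (so far does the span reach from its median); the margin takes up the spread of the shift: how near a continuum model comes to a real solvent is another matter. This step's barrier by the rule is 2.0 kcal/mol plus 4.1 kcal/mol, which is 6.1 kcal/mol; computed in the conductor-like model of acetonitrile, the barrier is 6.4 kcal/mol, a distance of 0.3 kcal/mol, inside the margin; without the 4.1 kcal/mol of the rule the gap is 4.4 kcal/mol.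

How often such an estimate holds was counted on some computed cases of the class; for further cases it may hold less often.

For steps of this kind the more reliable ωB97M-V/def2-TZVP puts the gas-phase barrier about 6 kcal/mol higher than B3LYP-D3(BJ)/def2-SVP does, which would make it about 8 kcal/mol for this step.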